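Start with what sits on the reacting atoms. In `COC[C:4]#[N+:9][S-:6]` a methoxymethyl group is attached to C4, C4 is triple-bonded to N9, and N9 carries S6 at the end of the chain, with a formal plus on the nitrogen and a formal minus on the sulfur. In `CS[CH:2]=[CH2:3]` a methylthio group is attached to C2, and C3 is a bare methylene end. The step as drawn is `COC[C:4]#[N+:9][S-:6].CS[CH:2]=[CH2:3]>>COC[C:4]1=[N:9][S:6][CH2:3][C@@H:2]1SC`

As drawn, from left to right, this step is a 1,3-dipolar cycloaddition of a nitrile sulfide to an alkene.

C4-C2 and S6-C3 are the new bonds. C2-C3 drops to a single bond, and C4-N9 goes from triple to double as drawn. The product `COCC1=NSC[C@@H]1SC` is a five-membered ring carrying both groups.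

The forecaster reasoned that the dipole was weakly bound and high in energy. Bending it toward the transition state should cost little. The forecaster thought that the soft polarisable sulfur end would help keep the barrier down. For the reaction energy the forecaster reasoned that two new single bonds would replace two pi bonds and that the charge separation of the dipole would be quenched. The weak link between nitrogen and sulfur should become a proper single bond.

Now for figures: what follows is electronic energy at ωB97M-V/def2-TZVP on geometries from B3LYP-D3(BJ)/def2-SVP in the gas phase wherever nothing else is named, with each barrier counted from the separated molecules. The calculation puts the saddle point at a barrier of 9.4 kcal/mol in electronic energy above the separated molecules at ωB97M-V/def2-TZVP//B3LYP-D3(BJ)/def2-SVP in the gas phase. On the height of this climb, the blind forecast of 10.0 kcal/mol for the barrier in electronic energy above the separated molecules at ωB97M-V/def2-TZVP//B3LYP-D3(BJ)/def2-SVP in the gas phase was 0.6 kcal/mol too high, which counts as a hit.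

That is the bare electronic figure, and other kinds of energy sit beside it. Zero-point energy comes next, with a barrier of 10.3 kcal/mol in electronic energy with zero-point energy above the separated molecules at ωB97M-V/def2-TZVP//B3LYP-D3(BJ)/def2-SVP in the gas phase. Enthalpy brings a barrier of 9.9 kcal/mol in enthalpy above the separated molecules at ωB97M-V/def2-TZVP//B3LYP-D3(BJ)/def2-SVP in the gas phase. Free energy opens with a barrier of 23.3 kcal/mol in free energy (harmonic, 1 atm) above the separated molecules at ωB97M-V/def2-TZVP//B3LYP-D3(BJ)/def2-SVP in the gas phase. Going from electronic energy to free energy (harmonic, 1 atm) at B3LYP-D3(BJ)/def2-SVP in the gas phase raises the barrier, counted from the separated molecules, by 13.9 kcal/mol.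

The treatment of low modes after Grimme gives each vibration an entropy between that of a harmonic oscillator and that of a free rotor, the closer to the rotor the softer the vibration, while zero-point energy and enthalpy stay harmonic. With that treatment the step shows a barrier of 23.8 kcal/mol in free energy (low modes after Grimme, 1 atm) above the separated molecules at ωB97M-V/def2-TZVP//B3LYP-D3(BJ)/def2-SVP in the gas phase. The other standard state gives a barrier of 21.4 kcal/mol in free energy (harmonic, 1 M) above the separated molecules at ωB97M-V/def2-TZVP//B3LYP-D3(BJ)/def2-SVP in the gas phase and a barrier of 21.9 kcal/mol in free energy (low modes after Grimme, 1 M) above the separated molecules at ωB97M-V/def2-TZVP//B3LYP-D3(BJ)/def2-SVP in the gas phase.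

The choice of level comes next. The barrier in electronic energy above the separated molecules in the gas phase, always with the saddle point and the minima on both sides as optimised at B3LYP-D3(BJ)/def2-SVP, comes to 4.3 kcal/mol at B3LYP-D3(BJ)/def2-SVP, 8.7 kcal/mol at M06-2X/6-311+G(d,p), 10.4 kcal/mol at ωB97X-D/6-311+G(d,p) and 9.4 kcal/mol at ωB97M-V/def2-TZVP. In electronic energy in the gas phase, the change from B3LYP-D3(BJ)/def2-SVP to M06-2X/6-311+G(d,p)//B3LYP-D3(BJ)/def2-SVP raises the barrier, counted from the separated molecules, by 4.4 kcal/mol. Beside that, in electronic energy in the gas phase, the change from B3LYP-D3(BJ)/def2-SVP to ωB97X-D/6-311+G(d,p)//B3LYP-D3(BJ)/def2-SVP raises the barrier, counted from the separated molecules, by 6.1 kcal/mol.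

Continuum solvent models come last. Going from the gas phase to a conductor-like polarizable continuum model of toluene at B3LYP-D3(BJ)/def2-SVP, in electronic energy, raises the barrier, counted from the separated molecules, by 1.7 kcal/mol, and going from the gas phase to the SMD (solvation model based on density) continuum model of toluene at B3LYP-D3(BJ)/def2-SVP, in electronic energy, raises the barrier, counted from the separated molecules, by 2.6 kcal/mol. Beside these, going from the gas phase to a conductor-like polarizable continuum model of acetonitrile at B3LYP-D3(BJ)/def2-SVP, in electronic energy, raises the barrier, counted from the separated molecules, by 3.2 kcal/mol, and going from the gas phase to the SMD (solvation model based on density) continuum model of acetonitrile at B3LYP-D3(BJ)/def2-SVP, in electronic energy, raises the barrier, counted from the separated molecules, by 3.7 kcal/mol.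

What remains is where the step leads. The path has a -35.0 kcal/mol reaction energy in electronic energy between the minima at the two ends of the path at B3LYP-D3(BJ)/def2-SVP in the gas phase. It also has a -43.0 kcal/mol reaction energy in electronic energy between the minima at the two ends of the path at ωB97M-V/def2-TZVP//B3LYP-D3(BJ)/def2-SVP in the gas phase. The step carries a -52.8 kcal/mol reaction energy in electronic energy between the separate, relaxed molecules of the two sides at ωB97M-V/def2-TZVP//B3LYP-D3(BJ)/def2-SVP in the gas phase. The blind forecast of -48.0 kcal/mol for the reaction energy in electronic energy between the separate, relaxed molecules of the two sides at ωB97M-V/def2-TZVP//B3LYP-D3(BJ)/def2-SVP in the gas phase was 4.8 kcal/mol too high.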